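Start with what sits on the reacting atoms, and keep the drawing in front of you: `COC(=O)[N:3]=[N+:8]=[N-:2].CCC(=O)[C:1](C)=[CH2:5]>>CCC(=O)[C@@:1]1(C)[N:2]=[N:8][N:3](C(=O)OC)[CH2:5]1`. On the azide, N3 carries an ester group, N8 is the middle nitrogen with a formal plus charge, and N2 is the bare end with a formal minus charge. On the alkene, C5 is a plain methylene end, while C1 bears a methyl group and a propanoyl group. What has to change? N3-C5 forms, N2-C1 forms, and both N3-N8 and C5-C1 drop to single bonds. The step drawn here, read from left to right, is a 1,3-dipolar cycloaddition of an azide to an alkene.

What would you expect from the structures alone? The forecaster reasoned that the ester group and the ketone would each drain electron density from their own partner. It judged that neither partner would be strongly nucleophilic. The methyl group on C1 was expected to push the barrier up a little. The forecaster reasoned that the step should run downhill because two sigma bonds replace two pi bonds. It expected the azo unit and the quaternary carbon to cost something, so that the energy released should stay moderate.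

So how high is the climb? First fix the ground rules: unless something else is named, an energy here is an electronic energy at ωB97M-V/def2-TZVP on geometries from B3LYP-D3(BJ)/def2-SVP in the gas phase and a barrier is counted from the separated molecules. The calculation gives a barrier of 19.2 kcal/mol in electronic energy above the separated molecules at ωB97M-V/def2-TZVP//B3LYP-D3(BJ)/def2-SVP in the gas phase. The blind forecast of 22.0 kcal/mol for the barrier in electronic energy above the separated molecules at ωB97M-V/def2-TZVP//B3LYP-D3(BJ)/def2-SVP in the gas phase proved 2.8 kcal/mol too high.

Now keep the saddle point and change the kind of energy. Take the next kind along and you have a barrier of 20.1 kcal/mol in electronic energy with zero-point energy above the separated molecules at ωB97M-V/def2-TZVP//B3LYP-D3(BJ)/def2-SVP in the gas phase. Next comes a barrier of 19.8 kcal/mol in enthalpy above the separated molecules at ωB97M-V/def2-TZVP//B3LYP-D3(BJ)/def2-SVP in the gas phase. What about free energy? There you meet a barrier of 32.5 kcal/mol in free energy (harmonic, 1 atm) above the separated molecules at ωB97M-V/def2-TZVP//B3LYP-D3(BJ)/def2-SVP in the gas phase. The treatment of low modes after Grimme places each vibration's entropy between that of a harmonic oscillator and that of a free rotor, and the softer the vibration, the closer to the rotor, while zero-point energy and enthalpy stay harmonic. With that treatment you get a barrier of 33.6 kcal/mol in free energy (low modes after Grimme, 1 atm) above the separated molecules at ωB97M-V/def2-TZVP//B3LYP-D3(BJ)/def2-SVP in the gas phase. Now swap the standard state: the harmonic route ends at a barrier of 30.6 kcal/mol in free energy (harmonic, 1 M) above the separated molecules at ωB97M-V/def2-TZVP//B3LYP-D3(BJ)/def2-SVP in the gas phase, and the other route ends at a barrier of 31.7 kcal/mol in free energy (low modes after Grimme, 1 M) above the separated molecules at ωB97M-V/def2-TZVP//B3LYP-D3(BJ)/def2-SVP in the gas phase.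

What about the method? Level after level on the same structures (the saddle point and the minima on both sides, from B3LYP-D3(BJ)/def2-SVP), the barrier in electronic energy above the separated molecules in the gas phase reads 11.8 kcal/mol at B3LYP-D3(BJ)/def2-SVP, 18.5 kcal/mol at B3LYP/6-31G(d), 16.1 kcal/mol at ωB97X-D/def2-SVP and 19.2 kcal/mol at ωB97M-V/def2-TZVP. Set each one against the geometry's own level. With B3LYP-D3(BJ)/def2-SVP as the reference, B3LYP/6-31G(d)//B3LYP-D3(BJ)/def2-SVP gives a barrier, counted from the separated molecules, that is 6.7 kcal/mol higher, in electronic energy in the gas phase. Likewise, with B3LYP-D3(BJ)/def2-SVP as the reference, ωB97X-D/def2-SVP//B3LYP-D3(BJ)/def2-SVP gives a barrier, counted from the separated molecules, that is 4.3 kcal/mol higher, in electronic energy in the gas phase.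

And the medium? At B3LYP-D3(BJ)/def2-SVP, in electronic energy, a conductor-like polarizable continuum model of toluene in place of the gas phase moves the barrier, counted from the separated molecules, by 0.6 kcal/mol: the two values count as about the same. In the same spirit, at B3LYP-D3(BJ)/def2-SVP, in electronic energy, the SMD (solvation model based on density) continuum model of toluene in place of the gas phase moves the barrier, counted from the separated molecules, by 0.8 kcal/mol: the two values count as about the same. Turn to the other solvent: at B3LYP-D3(BJ)/def2-SVP, in electronic energy, a conductor-like polarizable continuum model of acetonitrile in place of the gas phase raises the barrier, counted from the separated molecules, by 1.1 kcal/mol. Lastly, at B3LYP-D3(BJ)/def2-SVP, in electronic energy, the SMD (solvation model based on density) continuum model of acetonitrile in place of the gas phase moves the barrier, counted from the separated molecules, by 0.5 kcal/mol: the two values count as about the same.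

Where does the step lead? The step has a reaction energy that comes to -22.0 kcal/mol in electronic energy between the minima at the two ends of the path at ωB97M-V/def2-TZVP//B3LYP-D3(BJ)/def2-SVP in the gas phase. It also has a reaction energy that comes to -17.4 kcal/mol in electronic energy between the minima at the two ends of the path at B3LYP-D3(BJ)/def2-SVP in the gas phase. It likewise has a reaction energy that comes to -30.1 kcal/mol in electronic energy between the separate, relaxed molecules of the two sides at ωB97M-V/def2-TZVP//B3LYP-D3(BJ)/def2-SVP in the gas phase. The blind forecast of -21.0 kcal/mol for the reaction energy in electronic energy between the separate, relaxed molecules of the two sides at ωB97M-V/def2-TZVP//B3LYP-D3(BJ)/def2-SVP in the gas phase proved 9.1 kcal/mol too high.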